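`C[C:1](C)=[N+:4]=[N-:9].C[C:3](CO)=[CH2:2]>>C[C:1]1(C)[N:4]=[N:9][CH2:2][C@:3]1(C)CO`

`C[C:1](C)=[N+:4]=[N-:9].C[C:3](C)=[CH2:2]>>C[C:1]1(C)[N:4]=[N:9][CH2:2][C:3]1(C)C`

One class holds both reactions shown: taken from left to right as drawn, either one is a 1,3-dipolar cycloaddition of a diazo compound to an alkene.

Single change between the two: the group on C3, hydroxymethyl in the hydroxymethyl member, methyl in the methyl member. Left-hand side, both members: two separate molecules. One is the diazo compound, with C1 carrying two methyl groups and double-bonded to N4, N4 positively charged, and N9 negatively charged at the end. The other is the alkene, with C3 double-bonded to the methylene end C2, and C3 also carrying a methyl group and the varied group. Right-hand side, both members: one molecule with a ring of five atoms, running C1, N4, N9, C2, C3. New in it: C1-C3 forms and N9-C2 forms. Gone: the formal charges on N4 and N9. C1-N4 drops to a single bond, and C3-C2 drops to a single bond. Where the varied group sits: directly on C3, an atom whose bonds change, on both sides of either reaction. On the right, C3 is a ring carbon bonded to C1 and C2. In the hydroxymethyl member the oxygen stands one carbon away from C3, on no atom whose bonds change, and the product's C3 is drawn as a stereocentre.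

Two reaction energies within 1.0 kcal/mol of each other are too close to call; otherwise the more negative one is named as the lower; right-hand side less left-hand side, taken between the separate, relaxed molecules of the two sides: that is either member's reaction energy; at neither level is a structure relaxed again: reactants and products stand as optimised at B3LYP-D3(BJ)/def2-SVP; neither the kind of energy nor the medium changes: each number is an electronic reaction energy in the gas phase.

For the reaction energy at B3LYP/def2-SVP the calculation returns -22.5 kcal/mol for the hydroxymethyl member and -21.7 kcal/mol for the methyl member; with a difference of 0.8 kcal/mol no lower member is named.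

At B3LYP-D3(BJ)/def2-SVP the hydroxymethyl member shows a reaction energy of -32.7 kcal/mol, the methyl member one of -31.2 kcal/mol; the two differ by 1.5 kcal/mol, with the hydroxymethyl member the lower.

Subtracting the hydroxymethyl member's reaction energy from the methyl member's gives the energy of a formal exchange: the methyl member's reaction forwards, the hydroxymethyl member's backwards.

As the level changes, the hydroxymethyl member's reaction energy shifts by -10.2 kcal/mol, the methyl member's by -9.5 kcal/mol: the difference goes from +0.8 kcal/mol to +1.5 kcal/mol, a change of 0.7 kcal/mol.

In this class, where 132 pairs of 150 reactions are counted, signs aside, the median is 6.6 kcal/mol for a reaction energy's shift and 0.5 kcal/mol for a difference's change, and 1.1 kcal/mol bounds the change in eight pairs out of ten; a lower member is named at B3LYP/def2-SVP in 91 pairs; at B3LYP-D3(BJ)/def2-SVP that member stays lower in 80, gives way in none, and the call is too close in 11; this pair is one of the pairs counted for the class.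

Looking ahead to the next pair of this class, estimate the difference at B3LYP-D3(BJ)/def2-SVP by the one at B3LYP/def2-SVP; eight times out of ten the two lie within 1.1 kcal/mol; of the 91 ranked pairs the ranking survives in 80; a difference changes by 0.5 kcal/mol in the median, a reaction energy on its own shifts by 6.6 kcal/mol: at least twice as much; whether either level is right in itself, these counts do not say.

In this pair the difference changes by 0.7 kcal/mol, within the rule's 1.1 kcal/mol; the call is too close at B3LYP/def2-SVP; at B3LYP-D3(BJ)/def2-SVP the lower reaction energy belongs to the hydroxymethyl member.

How often such an estimate holds was counted on some computed cases of the class; for further cases it may hold less often.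

B3LYP-D3(BJ)/def2-SVP puts the reaction energies too high: on the same geometries ωB97M-V/def2-TZVP gives -40.1 kcal/mol for the hydroxymethyl member and -39.2 kcal/mol for the methyl member.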